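What can be read off the drawings before any energy is known? The 3-cyanophenyl member is drawn as `O=C[C:6]([CH:1]=[CH2:9])=[CH2:2].N#Cc1cccc([CH:7]=[O:5])c1>>N#Cc1cccc([C@@H:7]2[CH2:9][CH:1]=[C:6](C=O)[CH2:2][O:5]2)c1`, and the 2-chlorophenyl member as `O=C[C:6]([CH:1]=[CH2:9])=[CH2:2].Clc1ccccc1[CH:7]=[O:5]>>O=C[C:6]1=[CH:1][CH2:9][C@@H:7](c2ccccc2Cl)[O:5][CH2:2]1`. In both, `[CH2:9]=[CH:1][C:6](=[CH2:2])C=O` carries a formyl group on C6, and the aldehyde partner brings its carbonyl carbon C7 and its oxygen O5. Two bonds form, C9-C7 and C2-O5. The one change is the aryl group on C7, an atom that gains a bond. In one member a cyano group stands at the meta position of that ring. In the other a chlorine stands at the ortho position, next to the ring carbon that holds C7.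

What should such a change do? From the structures one would expect an aryl ring that pulls electron density away to help the aldehyde react. The forecaster reasoned that the cyano group would make the aldehyde more electrophilic and would lower the barrier. It expected the ortho chlorine to pull less strongly and to force the ring to twist. The forecaster concluded that the 3-cyanophenyl member would have the lower barrier by a clear margin.

Now the barriers themselves. Energies are given in electronic energy at ωB97M-V/def2-TZVP//B3LYP-D3(BJ)/def2-SVP in the gas phase and a barrier is counted from the separated molecules, unless something else is named. The blind forecast that the 3-cyanophenyl member would have the lower barrier does not hold: the barrier in electronic energy above the separated molecules at ωB97M-V/def2-TZVP//B3LYP-D3(BJ)/def2-SVP in the gas phase for the 2-chlorophenyl member, 19.0 kcal/mol, is lower than that for the 3-cyanophenyl member, 20.7 kcal/mol. The margin next. The blind forecast of 1.5 kcal/mol for the gap by which the 3-cyanophenyl member would lie below the other, both barriers taken in electronic energy above the separated molecules at ωB97M-V/def2-TZVP//B3LYP-D3(BJ)/def2-SVP in the gas phase, came out 3.2 kcal/mol too large. Stated from one member to the other, the barrier in electronic energy above the separated molecules at ωB97M-V/def2-TZVP//B3LYP-D3(BJ)/def2-SVP in the gas phase of the 3-cyanophenyl member lies 1.7 kcal/mol above that of the 2-chlorophenyl member.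

What has to be known next is what happens at each transition state. Each is endo, with the reacting atoms in a ring of six atoms. The aryl group stands on C7. The bond to ask about is C9-C7, then C2-O5, then the charges on the atoms at their ends. For the numbers at these atoms, the charges are IAO charges and the bond orders are of Wiberg's kind, in the IAO basis, at B3LYP-D3(BJ)/def2-SVP. The two members are about the same in the C9-C7 distance, the C2-O5 distance, the charge on C9, the charge on C2, the charge on C7 and the charge on O5, all at the transition state. And the position of the saddle point on the path? The transition state is central in both members.

Where does the step end, once both new bonds stand? The reaction energy in electronic energy between the separate, relaxed molecules of the two sides at ωB97M-V/def2-TZVP//B3LYP-D3(BJ)/def2-SVP in the gas phase for the 2-chlorophenyl member, -30.5 kcal/mol, is lower than that for the 3-cyanophenyl member, -29.1 kcal/mol.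

A last question: what do the two barriers look like at the level of the geometries? The barrier in electronic energy above the separated molecules at B3LYP-D3(BJ)/def2-SVP in the gas phase for the 3-cyanophenyl member, 15.4 kcal/mol, is higher than that for the 2-chlorophenyl member, 13.5 kcal/mol.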